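`CO[C:7]([CH:1]=[CH2:5])=[CH2:6].O=C1C[C:8](=[CH2:9])C(=O)O1`

The ring of six reacting atoms, C5, C1, C7, C6, C8 and C9, is spread over two molecules in `CO[C:7]([CH:1]=[CH2:5])=[CH2:6].O=C1C[C:8](=[CH2:9])C(=O)O1>>CO[C:7]1=[CH:1][CH2:5][CH2:9][C@@:8]2(CC(=O)OC2=O)[CH2:6]1`. One molecule is a diene, an open chain of four carbons with C5 and C6 as its methylene ends, C1 and C7 as its inner carbons, and double bonds at C5-C1 and C7-C6. A methoxy group sits on C7, and C1 bears one hydrogen. The other molecule, the dienophile, is itaconic anhydride: a five-membered ring of four carbons and one oxygen, with a carbonyl group on each carbon attached to that oxygen. Its ring carbon C8 carries the methylene carbon C9 through a double bond, and the neighbours of C8 in the ring are a carbonyl carbon and a methylene carbon. The new bond C5-C9 forms and the new bond C6-C8 forms, joining the two molecules. C5-C1 drops to a single bond, C7-C6 drops to a single bond, C9-C8 drops to a single bond, and C1-C7 rises to a double bond. The product has a new six-membered carbon ring, in which C5, C6 and C9 are methylene carbons and C8 bears four carbons.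

The numbers of 32 reactions of our own computing, each, as drawn, a Diels-Alder reaction, stand together on a card (a summary in numbers, counted over reactions of one class) of this reaction's class; all of them pair itaconic anhydride with a 1-substituted or 2-substituted open-chain diene, or a monosubstituted or 1,1-disubstituted alkene with a 2-substituted one; the card takes, of each reaction, the path that puts the dienophile's carbonyl group on its double bond endo (under the diene, towards its two inner carbons) and places the carbon that bears it 1,3 to the diene's substituted carbon on the new ring. Measured from the separated molecules, every barrier here is an electronic energy at ωB97M-V/def2-TZVP//B3LYP-D3(BJ)/def2-SVP in the gas phase. The barriers on the card centre on a median of 17.0 kcal/mol and, for eight of ten, stay between 14.7 kcal/mol and 19.2 kcal/mol. Tried on its own members, each left out in turn, the median of the others misses the calculated barrier by 1.8 kcal/mol on the mean; 59% of these estimates lie within two kcal/mol. The other members' median gives this reaction 16.7 kcal/mol. This reaction's calculated barrier is 17.4 kcal/mol. That lies inside the span of the card's middle eight tenths. Estimate and calculation lie 0.7 kcal/mol apart, the estimate too low; on the mean the card errs by 1.8 kcal/mol, so this miss is the smaller. For the two forming bonds the card keeps two counts: one of the shorter and one of the longer in each reaction; at the saddle point, the shorter forming bond (C5-C9 here): between 2.03 Å and 2.13 Å in eight of ten of the card's reactions, 2.09 Å by the card's estimate, 2.02 Å in the calculation; the longer forming bond (C6-C8 here): between 2.41 Å and 2.57 Å in eight of ten of the card's reactions, 2.48 Å by the card's estimate, 2.50 Å in the calculation.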